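I start where the forecaster started. The forecaster thought of an oxygen sliding from one ring carbon to another. I write the step down: `C[c:5]1[c:3](N)[nH][o:4][c:9]1=[O:8]>>C[C:5]([C@@:3]1(N)N[O:4]1)=[C:9]=[O:8]`. The starting ring `C[c:5]1[c:3](N)[nH][o:4][c:9]1=[O:8]` has five atoms. In it O4 sits between the ring nitrogen and C9. C9-O4 breaks. C3-O4 forms. O4 keeps its nitrogen, so a ring of three atoms closes on C3. C9 stays on C5 and carries O8. The result is `C[C:5](=[C:9]=[O:8])[C@@:3]1(N)N[O:4]1`. The reacting atoms C3, C5, C9 and O4 make a ring of four atoms at the transition state.

Now the forecast itself. The forecaster reasoned that everything given up in the starting ring was stabilizing. It thought of a delocalized ring and of an ester-like tie between O4 and the carbonyl group. The forecaster argued that the product would pay for a small ring and a ketene. The amino group on C3 was expected to help somewhat by supporting positive character there. The methyl group on C5 was expected to stay a spectator. With no assistance from outside, the forecaster held that the climb would be a costly one. For the geometry, it reasoned that O4 should already be detached from C9 yet still stretched from C3. The forecaster judged that breaking would run ahead of making. Since it also expected a costly step overall, the forecaster concluded that the transition state would be late.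

I commit to that and turn to the calculation. Geometry comes before energy. The calculation gives lengths of 1.81 Å for C3-O4 and 2.09 Å for C9-O4 at the transition state. For scale, it also gives C9-O4 at 1.41 Å at the reactant end of the path, and C3-O4 at 1.41 Å at the product end of the path.

How far has each bond gone? A word on the measure: the bond orders are of Wiberg's kind, in the IAO basis and the charges are IAO charges, at B3LYP-D3(BJ)/def2-SVP. By that measure C9-O4 stands at 74% of its change in bond order at the transition state, and C3-O4 stands at 42% of its change in bond order. On the sequence, along the path C3-O4 lags behind C9-O4. As an average, the two forming and breaking bonds have made 58% of their change in bond order on average at the transition state. The charges come next. On the migrating oxygen the calculation puts -0.27 e on O4 at the reactant end of the path and -0.47 e on O4 at the transition state. On the receiving carbon it puts 0.22 e on C3 at the reactant end of the path and 0.39 e on C3 at the transition state.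

Now I need the height. The convention: energies are given in electronic energy at ωB97M-V/def2-TZVP//B3LYP-D3(BJ)/def2-SVP in the gas phase, unless something else is named, and a barrier is counted from the minimum at the reactant end of the path. The calculation gives a barrier of 67.0 kcal/mol in electronic energy above the minimum at the reactant end of the path at ωB97M-V/def2-TZVP//B3LYP-D3(BJ)/def2-SVP in the gas phase. Across the whole step it gives a reaction energy of 48.1 kcal/mol in electronic energy between the minima at the two ends of the path at ωB97M-V/def2-TZVP//B3LYP-D3(BJ)/def2-SVP in the gas phase.

I go through the guesses one at a time. On the new bond: the blind forecast of 1.85 Å for C3-O4 at the transition state came out 0.04 Å too long, which counts as a hit. On the old bond: the forecast of 2.05 Å for C9-O4 came out 0.04 Å too short, which counts as a hit. On the height: the blind forecast of 62.0 kcal/mol for the barrier in electronic energy above the minimum at the reactant end of the path at ωB97M-V/def2-TZVP//B3LYP-D3(BJ)/def2-SVP in the gas phase came out 5.0 kcal/mol too low. On the place of the saddle: the blind forecast that the transition state would be late does not hold: this is a central transition state.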